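I begin with the drawing and with what sits on the reacting atoms: `C[C:7](C(F)(F)F)=[CH2:8].Fc1c(F)c(F)c([C:4](=[O:1])[O:3][OH:10])c(F)c1F>>C[C@@:7]1(C(F)(F)F)[CH2:8][O:10]1.Fc1c(F)c(F)c([C:4]([OH:1])=[O:3])c(F)c1F`. C7 carries a methyl group and a trifluoromethyl group. C8 is a methylene end with two hydrogens and no other substituent. That is the alkene. In the other molecule, C4 bears the ring with its five fluorine atoms, the carbonyl oxygen O1, and O3. O3 is joined to O10, and O10 carries H10.

Now the bonds, one at a time. C8-O10 forms. C7-O10 forms. So O10 bridges C7 and C8 in a three-membered ring. O10-O3 breaks. O10-H10 breaks, and H10-O1 forms. C8-C7 drops to a single bond. O3-C4 rises to a double bond, and C4-O1 drops to a single bond. The acid that leaves has the former H10 on O1. I am done with the drawing.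

The step drawn here, read from left to right, is an epoxidation of an alkene by a peracid (the Prilezhaev reaction).

I fix the structures next. The saddle point and the minima on both sides were optimised at B3LYP-D3(BJ)/def2-SVP, and every other level I use is a single point on those structures. Three questions stay open for me. How high is the barrier at each level? Which way does each shift go, and by how much? What reaction energy does each level give?

The level is B3LYP-D3(BJ)/def2-SVP in the gas phase and the energies are given in electronic energy, unless something else is named; a barrier is counted from the separated molecules. Two further levels remain, and I take them one basis set after the other. I deal with the shifts ahead of the barriers. Going from B3LYP-D3(BJ)/def2-SVP to ωB97X-D/6-311+G(d,p)//B3LYP-D3(BJ)/def2-SVP, in electronic energy in the gas phase, raises the barrier, counted from the separated molecules, by 8.2 kcal/mol. Then, for the second, going from B3LYP-D3(BJ)/def2-SVP to ωB97X-D/def2-TZVP//B3LYP-D3(BJ)/def2-SVP, in electronic energy in the gas phase, raises the barrier, counted from the separated molecules, by 11.1 kcal/mol.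

With both shifts written down, I turn to the barriers themselves, in the same order. Keeping the structures of the saddle point and of the minima on both sides as B3LYP-D3(BJ)/def2-SVP gave them, the barrier in electronic energy above the separated molecules in the gas phase is 12.8 kcal/mol at B3LYP-D3(BJ)/def2-SVP, 21.0 kcal/mol at ωB97X-D/6-311+G(d,p) and 23.9 kcal/mol at ωB97X-D/def2-TZVP.

Now I compare the two sides of the drawing, each molecule on its own. I start with a reaction energy in electronic energy between the separate, relaxed molecules of the two sides at B3LYP-D3(BJ)/def2-SVP in the gas phase that comes to -49.6 kcal/mol. Next I write down a reaction energy in electronic energy between the separate, relaxed molecules of the two sides at ωB97X-D/6-311+G(d,p)//B3LYP-D3(BJ)/def2-SVP in the gas phase that comes to -53.4 kcal/mol. I finish with a reaction energy in electronic energy between the separate, relaxed molecules of the two sides at ωB97X-D/def2-TZVP//B3LYP-D3(BJ)/def2-SVP in the gas phase that comes to -52.0 kcal/mol.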